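Reaction to work through: `Fc1cc(F)cc([C:3]2=[C:6](C(F)(F)F)[C@H:2]3CC[C@@H:5]2[C:4]3=[O:8])c1>>[O+:8]#[C-:4].Fc1cc(F)cc([C:3]2=[CH:5]CC[CH:2]=[C:6]2C(F)(F)F)c1`. C3 carries an aryl ring directly, and that ring has two fluorines, each meta to the point of attachment. C6 carries the trifluoromethyl group directly. C3 and C6 are joined by the only carbon-carbon double bond of the reactant outside the aryl ring. Next to C3 sits C5, and next to C6 sits C2. Each of these two has one hydrogen, and a chain of two methylene groups runs between them. C4 is the ketone carbon: O8 is its carbonyl oxygen, and its only other neighbours are C2 and C5, which makes it a one-carbon link across the ring.

In this step C5-C4 breaks and C2-C4 breaks, and C4 leaves with O8 as carbon monoxide. C4-O8 rises to a triple bond, drawn with a formal plus on O8 and a formal minus on C4. On the ring, C5-C3 rises to a double bond, C6-C2 rises to a double bond, and C3-C6 drops to a single bond. The other product is a diene, a ring of six carbon atoms with nothing spanning it any more.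

This reaction's class has a card (the numbers of one class's reactions, counted together), which rests on 53 reactions of our own computing; each is, as drawn, a cheletropic loss of carbon monoxide from a cyclic ketone to a diene; all of them start from a norborn-2-en-7-one with hydrogen or a methoxy, methoxycarbonyl, methyl, phenyl or trifluoromethyl group on a double-bond carbon of the ring; each holds 14 to 20 non-hydrogen atoms in all. The card's reactions differ from one another in the group on the other double-bond carbon. At ωB97M-V/def2-TZVP//B3LYP-D3(BJ)/def2-SVP in the gas phase, all energies are electronic; a barrier counts from the minimum at the reactant end of the path. From 36.0 kcal/mol to 39.9 kcal/mol run the middle eight tenths of the card's barriers; the median of all is 37.9 kcal/mol. For a member left out, the estimate by the others' median lies 1.2 kcal/mol from its calculated barrier on the mean; it comes within two kcal/mol for 81% of the members. The other members' median gives this reaction 37.9 kcal/mol. The calculation on this reaction itself puts the barrier at 38.5 kcal/mol. Held against the range that eight in ten of the card's barriers fill, this barrier lies inside it. At 0.6 kcal/mol too low, the estimate's miss is smaller than the card's mean error of 1.2 kcal/mol. For the two breaking bonds the card keeps two counts: one of the shorter and one of the longer in each reaction; at the saddle point, in eight of ten of the card's reactions the shorter breaking bond (C2-C4 here) measures between 2.03 Å and 2.10 Å; the card's estimate is 2.07 Å, the calculated length 2.09 Å; in eight of ten of the card's reactions the longer breaking bond (C5-C4 here) measures between 2.11 Å and 2.23 Å; the card's estimate is 2.14 Å, the calculated length 2.13 Å.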